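`C[CH:8]=[C:7]=O.O=[N:3][O:1]O`

Notes to self, one step, one saddle point. The ring of four atoms at the saddle point is C8, C7, O1 and N3, and all the bonds that change lie on it. The two molecules are `C[CH:8]=[C:7]=O`, which brings the C8-C7 double bond, and `O=[N:3][O:1]O`, in which O1 is bonded to N3 and to the hydroxy oxygen. Going round the ring: C8-N3 forms, C7-O1 forms, O1-N3 breaks, and C8-C7 drops to a single bond. So two bonds form and one breaks. In the product `C[CH:8]([N:3]=O)[C:7](=O)[O:1]O`, C8 carries the methyl group and the nitrogen, while C7 has its carbonyl oxygen and O1 with the hydroxy group on it.

None of that gives a height. How high does the saddle point stand above the two separated molecules? And how far does that number differ from level to level, with the structures held as they are?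

The saddle point and the minima on both sides were optimised at B3LYP-D3(BJ)/def2-SVP. The other three levels, B3LYP/def2-SVP, M06-2X/def2-TZVP and ωB97M-V/def2-TZVP, are single points on those geometries. For these notes, the level is B3LYP-D3(BJ)/def2-SVP in the gas phase and the energies are given in electronic energy, unless something else is named; a barrier is counted from the separated molecules.

Which way does each single point shift the barrier, and by how much? Start with the level that keeps the basis set. Going from B3LYP-D3(BJ)/def2-SVP to B3LYP/def2-SVP//B3LYP-D3(BJ)/def2-SVP, in electronic energy in the gas phase, raises the barrier, counted from the separated molecules, by 4.7 kcal/mol. Now the two levels that share the other basis set, each with its own functional, taken in the order of the list above. Going from B3LYP-D3(BJ)/def2-SVP to M06-2X/def2-TZVP//B3LYP-D3(BJ)/def2-SVP, in electronic energy in the gas phase, raises the barrier, counted from the separated molecules, by 12.9 kcal/mol. Then the remaining one. Going from B3LYP-D3(BJ)/def2-SVP to ωB97M-V/def2-TZVP//B3LYP-D3(BJ)/def2-SVP, in electronic energy in the gas phase, raises the barrier, counted from the separated molecules, by 11.5 kcal/mol.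

That leaves the height asked about at the start, with the geometry's own level at the head and the others in the same order. Keeping the structures of the saddle point and of the minima on both sides as B3LYP-D3(BJ)/def2-SVP gave them, the barrier in electronic energy above the separated molecules in the gas phase is 17.0 kcal/mol at B3LYP-D3(BJ)/def2-SVP, 21.7 kcal/mol at B3LYP/def2-SVP, 29.9 kcal/mol at M06-2X/def2-TZVP and 28.5 kcal/mol at ωB97M-V/def2-TZVP.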